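In `C[C:7](C)([CH2:6]CC#N)[N+:2](C)(C)[O-:3]` the nitrogen N2 bears a positive formal charge and carries two methyl groups, the oxygen O3 with its negative formal charge, and the carbon C7. C7 holds two methyl groups of its own and is bonded to C6. C6 holds H6, a second hydrogen, and a methylene group that leads on to the cyano group. The step as drawn is `C[C:7](C)([CH2:6]CC#N)[N+:2](C)(C)[O-:3]>>C[C:7](C)=[CH:6]CC#N.C[N:2](C)[OH:3]`. The step drawn here, read from left to right, is a Cope elimination.

The left side is one neutral molecule with both formal charges inside it. The right side is two neutral molecules. One is the unsaturated nitrile `C[C:7](C)=[CH:6]CC#N`, a carbon chain with the cyano group at one end and a carbon-carbon double bond between C6 and C7. The other is dimethylhydroxylamine, `C[N:2](C)[OH:3]`, in which N2 is bonded to O3 and to its two methyl groups. H6 passes from C6 to O3: H6-O3 forms and H6-C6 breaks. C7-N2 breaks as well, and that cut separates the nitrogen-oxygen unit from the carbon chain. C6-C7 rises to a double bond. N2 and O3 carry no formal charge on the product side.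

One set of geometries, optimised at B3LYP-D3(BJ)/def2-SVP, serves both levels; electronic energies in the gas phase are used throughout; each reaction energy is taken between the separate, relaxed molecules of the two sides. This step's reaction energy reads 4.6 kcal/mol at B3LYP-D3(BJ)/def2-SVP and 0.6 kcal/mol at B3LYP-D3(BJ)/def2-TZVP: the reaction energy shifts by -4.0 kcal/mol. In this class, with 81 steps counted, the median shift is -3.1 kcal/mol, with eight of ten between -4.4 kcal/mol and -2.0 kcal/mol; this step, one of those counted, lies inside that span. For a further step of this class, take 3.1 kcal/mol off the value at B3LYP-D3(BJ)/def2-SVP, and the result estimates that step's reaction energy at B3LYP-D3(BJ)/def2-TZVP, usually to within 1.3 kcal/mol (how far that span reaches from its median); such a margin covers the move from one level to the other and says nothing of the error left at the second. Worked on this step, 4.6 kcal/mol less 3.1 kcal/mol makes 1.5 kcal/mol; the calculation at B3LYP-D3(BJ)/def2-TZVP has 0.6 kcal/mol, a gap of 0.9 kcal/mol, inside the margin; without the median shift the two values lie 4.0 kcal/mol apart.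

How often such an estimate holds was counted on some computed cases of the class; for further cases it may hold less often.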